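`Cl[C:9]#[N+:5][O-:1].COC[CH:4]=[S:2]`

The ring of atoms in which the bonds change has five members, O1, N5, C9, S2 and C4, in this reaction: `Cl[C:9]#[N+:5][O-:1].COC[CH:4]=[S:2]>>COC[C@@H:4]1[O:1][N:5]=[C:9](Cl)[S:2]1`. One partner is a nitrile oxide: C9 carries the chlorine and is triple-bonded to N5, N5 has a formal plus charge, and O1 on N5 has a formal minus charge. The other partner is a thioaldehyde: C4 is double-bonded to S2 and carries one hydrogen and a methoxymethyl group. Two bonds form in this step: C9-S2 joins the chlorine-bearing carbon to sulfur, and O1-C4 joins the oxygen to the thioformyl carbon. The triple C9-N5 link becomes a double bond, S2-C4 drops to a single bond, and the formal charges on N5 and O1 are gone. New in the product is a five-membered ring, where C9 bears chlorine and S2, and C4 bears hydrogen, the methoxymethyl group, O1 and S2.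

This reaction's class has a card (the numbers of one class's reactions, counted together), which rests on 34 reactions of our own computing; each is, as drawn, a 1,3-dipolar cycloaddition of a nitrile oxide to a thiocarbonyl group; without exception they pair a nitrile oxide with thioformaldehyde, a thioaldehyde whose thioformyl group stands on a saturated carbon or an aromatic ring, or a thioketone; in all they have 5 to 10 non-hydrogen atoms. At ωB97M-V/def2-TZVP//B3LYP-D3(BJ)/def2-SVP in the gas phase, all energies are electronic; a barrier counts from the separated molecules. The card's barriers: median 2.5 kcal/mol; eight in ten from 0.9 kcal/mol to 5.2 kcal/mol. The card's test on itself: each member is left out in turn and given the median of the others; the mean absolute error is 1.2 kcal/mol, and 79% of the estimates lie within two kcal/mol. The estimate for this reaction is 2.6 kcal/mol: the median of the members beside it. This reaction's own calculation finds a barrier of 0.8 kcal/mol. This barrier lies at the lower edge of the span in which eight of ten of the card's barriers lie, within 0.1 kcal/mol of that end. At 1.8 kcal/mol too high, the estimate's miss is larger than the card's mean error of 1.2 kcal/mol. At the saddle point, for C9-S2 the card's middle eight tenths run from 2.45 Å to 2.55 Å, the card's estimate is 2.49 Å, the calculated length 2.55 Å; for O1-C4 the card's middle eight tenths run from 2.28 Å to 2.46 Å, the card's estimate is 2.36 Å, the calculated length 2.46 Å.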